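The 2-chlorophenyl member: `CO[C@H:5]1[C:2](=O)[CH:3]=[C:9]1c1ccccc1Cl>>CO/[CH:5]=[C:9](/c1ccccc1Cl)[CH:3]=[C:2]=O`

The trimethylsiloxy member: `CO[C@@H:5]1[C:2](=O)[CH:3]=[C:9]1O[Si](C)(C)C>>CO/[CH:5]=[C:9](/O[Si](C)(C)C)[CH:3]=[C:2]=O`

One class holds both reactions shown: taken from left to right as drawn, either one is an electrocyclic ring opening of a cyclobutenone to a vinylketene.

One change separates the two structures: the group on C9 is a 2-chlorophenyl ring, bound through a ring carbon, in the 2-chlorophenyl member, and a trimethylsiloxy group, bound through oxygen, in the trimethylsiloxy member. Left-hand side, both members: a four-membered ring of C2, C3, C9 and C5. C2 carries the carbonyl oxygen, C3 carries one hydrogen and is double-bonded to C9, and C5 carries a methoxy group and one hydrogen. Right-hand side, both members: an open chain running C5, C9, C3, C2, with the ring gone and a ketene unit at its C2 end. The bond changes are the same for both: C2-C5 breaks, C2-C3 rises to a double bond, C9-C5 rises to a double bond, and C3-C9 drops to a single bond. The changed group stands on C9 on each side, so it sits directly on an atom whose bonds change, and C9 is bonded to C3 and C5. C3 stands between C9 and C2.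

The four reaction energies are electronic energies, computed for the gas phase; a difference of 1.0 kcal/mol or less is too close to call; above that, the lower reaction energy is the more negative or less positive one; a reaction energy is, for both members, the difference between the reactant and the product, each at its lowest located minimum, left-hand side subtracted from right-hand side; structures are not part of the comparison: reactants and products are those optimised at B3LYP-D3(BJ)/def2-SVP for both levels.

The reaction energies at B3LYP/def2-SVP are -2.7 kcal/mol (the 2-chlorophenyl member) and 3.8 kcal/mol (the trimethylsiloxy member): a difference of 6.5 kcal/mol, and the 2-chlorophenyl member lies lower.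

At B3LYP-D3(BJ)/def2-SVP, -3.0 kcal/mol is computed as the reaction energy of the 2-chlorophenyl member, 3.7 kcal/mol as that of the trimethylsiloxy member; the difference comes to 6.7 kcal/mol, and the lower value belongs to the 2-chlorophenyl member.

Run the trimethylsiloxy member's reaction forwards and the 2-chlorophenyl member's backwards, on paper: the energy of that exchange is the trimethylsiloxy member's reaction energy less the 2-chlorophenyl member's.

The 2-chlorophenyl member's reaction energy shifts by -0.3 kcal/mol between B3LYP/def2-SVP and B3LYP-D3(BJ)/def2-SVP; the trimethylsiloxy member's shifts by -0.1 kcal/mol; the difference between the two changes by 0.2 kcal/mol, from +6.5 kcal/mol to +6.7 kcal/mol.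

Within the class (350 counted pairs from 307 reactions), the median sizes are 0.6 kcal/mol for the shift of a reaction energy and 0.4 kcal/mol for the change of a difference; in eight pairs out of ten the change stays at 0.8 kcal/mol or less; ranking is possible at B3LYP/def2-SVP for 253 pairs: at B3LYP-D3(BJ)/def2-SVP the ranking comes out the same in 238, opposite in none, too close to call in 15; that count includes this pair.

If a further pair from the class is to be judged, the difference at B3LYP/def2-SVP serves as the estimate at B3LYP-D3(BJ)/def2-SVP, to within 0.8 kcal/mol eight times out of ten; the ranking is kept in 238 of 253 ranked pairs; single reaction energies are shifted more, but less than twice as much: 0.6 kcal/mol against 0.4 kcal/mol in the median; the accuracy of either level is not what these counts test.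

This pair's own difference changes by 0.2 kcal/mol between the two settings, within the rule's 0.8 kcal/mol; the ranking is the same both times: the 2-chlorophenyl member lies lower at B3LYP/def2-SVP and at B3LYP-D3(BJ)/def2-SVP.

How often such an estimate holds was counted on some computed cases of the class; for further cases it may hold less often.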